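`[CH:8]#[N+:1][S-:4].CCC[C:7]1=[CH:6]CCC1`

Two small molecules meet in this case, and the drawing alone says much about the reacting atoms. In the ring partner, a five-membered carbocycle, the double bond joins C7 and C6: C7 carries a propyl chain, and C6 carries a hydrogen. In the other partner, C8 carries a hydrogen, N1 stands between C8 and S4 with a formal positive charge, and S4 is the terminal atom with a formal negative charge. The step is drawn as `[CH:8]#[N+:1][S-:4].CCC[C:7]1=[CH:6]CCC1>>CCC[C@:7]12CCC[C@H:6]1[S:4][N:1]=[CH:8]2`.

As drawn, from left to right, this step is a 1,3-dipolar cycloaddition of a nitrile sulfide to an alkene.

Two bonds form, C8-C7 and S4-C6, and C7-C6 drops to a single bond. C8-N1, drawn triple on the left, stands double on the right. The new five-membered ring holds C7, C8, N1, S4 and C6, and it shares C7-C6 with the carbocycle. The product carries no formal charges, and C7 is bonded to four carbons.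

The saddle point and the minima on both sides were optimised at B3LYP-D3(BJ)/def2-SVP, and every other level named here is a single point on those geometries. How high does the barrier stand at each of these levels? What does each change of level do to the number? Throughout this discussion, energies are given in electronic energy at B3LYP-D3(BJ)/def2-SVP in the gas phase, unless something else is named, and a barrier is counted from the separated molecules.

Take the change of basis set alone: going from B3LYP-D3(BJ)/def2-SVP to B3LYP-D3(BJ)/def2-TZVP//B3LYP-D3(BJ)/def2-SVP, in electronic energy in the gas phase, raises the barrier, counted from the separated molecules, by 2.3 kcal/mol. A change of functional and basis set comes next, and going from B3LYP-D3(BJ)/def2-SVP to ωB97X-D/6-311+G(d,p)//B3LYP-D3(BJ)/def2-SVP, in electronic energy in the gas phase, raises the barrier, counted from the separated molecules, by 5.0 kcal/mol. The last single point also changes both, and going from B3LYP-D3(BJ)/def2-SVP to ωB97X-D/def2-TZVP//B3LYP-D3(BJ)/def2-SVP, in electronic energy in the gas phase, raises the barrier, counted from the separated molecules, by 6.3 kcal/mol.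

Now the barriers themselves, level by level. On the geometries optimised at B3LYP-D3(BJ)/def2-SVP, the saddle point's and those of the minima on both sides, the barrier in electronic energy above the separated molecules in the gas phase comes to 5.1 kcal/mol at B3LYP-D3(BJ)/def2-SVP, 7.4 kcal/mol at B3LYP-D3(BJ)/def2-TZVP, 10.1 kcal/mol at ωB97X-D/6-311+G(d,p) and 11.4 kcal/mol at ωB97X-D/def2-TZVP.

What of the energy between the two sides of the drawn step? At the level of the geometries, the calculation places a -47.4 kcal/mol reaction energy in electronic energy between the separate, relaxed molecules of the two sides at B3LYP-D3(BJ)/def2-SVP in the gas phase on this step. The first single point gives a -44.7 kcal/mol reaction energy in electronic energy between the separate, relaxed molecules of the two sides at B3LYP-D3(BJ)/def2-TZVP//B3LYP-D3(BJ)/def2-SVP in the gas phase. Next comes a -52.3 kcal/mol reaction energy in electronic energy between the separate, relaxed molecules of the two sides at ωB97X-D/6-311+G(d,p)//B3LYP-D3(BJ)/def2-SVP in the gas phase. The last entry for this step is a -51.5 kcal/mol reaction energy in electronic energy between the separate, relaxed molecules of the two sides at ωB97X-D/def2-TZVP//B3LYP-D3(BJ)/def2-SVP in the gas phase.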